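What exactly changes at the reacting atoms in this step, and which groups sit on them?

Look first at the groups in the drawing: `C1COC(C[CH:6]=[O+:9][BH3-:3])O1>>C1COC(C[CH2:6][O:9][BH2:3])O1`.

The step drawn here, read from left to right, is a hydride shift from boron to carbon in the Lewis adduct of a borane and a carbonyl compound.

On the left, C6 carries one hydrogen and a methylene group, and it is double-bonded to O9, which has a formal positive charge. O9 is also bonded to B3, which has a formal negative charge and three hydrogens, H3 among them. The methylene group leads to a ring carbon that bears two oxygens and one hydrogen. That ring has five members, three carbons and two oxygens.

The molecule on the right is neutral, with no formal charge on any atom. There C6 carries two hydrogens, the former H3 being one of them, and O9 links C6 to B3, which has two hydrogens. The H3-C6 bond is new on this side, and the B3-H3 bond is gone. C6-O9 drops to a single bond.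

A reaction energy is the difference between the reactant and the product, each at its lowest located minimum; one set of geometries, optimised at B3LYP-D3(BJ)/def2-SVP, serves both levels; all energies are electronic energies in the gas phase.

For this step the calculation gives a reaction energy of -41.9 kcal/mol at M06-2X/def2-TZVP and of -39.7 kcal/mol at ωB97M-V/def2-TZVP; the shift is +2.2 kcal/mol.

Within the class, over 253 counted steps, shifts run from +1.8 kcal/mol to +2.6 kcal/mol in eight cases of ten, with a median of +2.2 kcal/mol; among those counted, this step lies inside that span.

For a further step in this class, add 2.2 kcal/mol to the value at M06-2X/def2-TZVP, and the result estimates that step's reaction energy at ωB97M-V/def2-TZVP, give or take 0.4 kcal/mol, that span's farthest reach from its median; the margin tells how well the one level can stand in for the other in this class, not how accurate either is.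

On this step -41.9 kcal/mol plus 2.2 kcal/mol gives -39.7 kcal/mol, which is the value computed at ωB97M-V/def2-TZVP to the tenth.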